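`C[C:1]1=[CH:3]CCC1=O.C[C:4](=[O:2])[O:7][OH:9]`

Question: how does the transfer of O9 from `CC(=O)OO` to the ring double bond of `CC1=CCCC1=O` run along its path, where does the transition state lie, and how high is the barrier?

Start with the groups around the reacting atoms. In `C[C:1]1=[CH:3]CCC1=O` the double bond C1-C3 is part of a five-membered ring. C1 carries a methyl group and is joined directly to the carbon of the ring ketone. C3 carries one hydrogen and is joined to a ring methylene. In `C[C:4](=[O:2])[O:7][OH:9]` the oxygen O9 stands at the end of the chain: it is bonded to H9 and to O7, and O7 is bonded to C4, which carries a methyl group and the doubly bonded oxygen O2. The products are `C[C@@:1]12C(=O)CC[C@@H:3]1[O:9]2` and `C[C:4]([OH:2])=[O:7]`. For these to arise, C1-O9 forms and C3-O9 forms, which closes a three-membered ring on the old double bond. O9-O7 breaks, O9-H9 breaks and H9-O2 forms. C1-C3 drops to a single bond. Within the acid part the double bond changes sides, from O2 to O7.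

What would one expect from the structures alone? The forecaster reasoned that the ketone next to the double bond would make the attack of O9 harder. It thought that the methyl group on C1 and the five-membered ring would partly offset this, and it expected a barrier set by the balance of these effects. The forecaster pictured the proton as still resting on O9 at the transition state. It reasoned that H9 would move to O2 only once O9-O7 had broken and left a basic oxygen. C1-O9 should therefore change before O9-H9. The transition state was expected to be central. The path was expected to run in two stages through one transition state, with carbon-oxygen bonding in one and the proton shift in the other.

Now the calculation. Two conventions apply: energies are given in electronic energy at B3LYP-D3(BJ)/def2-SVP in the gas phase, unless something else is named, and a barrier is counted from the complex of the two partners, and bond orders are Wiberg bond orders in the IAO basis and charges are IAO charges.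

On the climb, look at the two contacts from O9 to the carbons, at the bond between the two oxygens and at the place of H9: 27% into the stretch of the path in which the bonds change, the electronic energy at B3LYP-D3(BJ)/def2-SVP in the gas phase stands at 21.9 kcal/mol above the complex of the two partners; C1-O9 is 2.27 Å long (bond order 0.17), C3-O9 is 2.06 Å long (0.24), H9-O2 is 1.62 Å long (0.14), O9-H9 is 1.01 Å long (0.72), O9-O7 is 1.74 Å long (0.64).

Where is the top? In the calculation the transition state comes at 39% of the stretch of the path in which the bonds change. There the path shows a barrier in electronic energy above the complex of the two partners at B3LYP-D3(BJ)/def2-SVP in the gas phase that comes to 23.2 kcal/mol. A single-point energy on the same geometry gives a barrier in electronic energy above the complex of the two partners at ωB97M-V/def2-TZVP//B3LYP-D3(BJ)/def2-SVP in the gas phase that comes to 32.5 kcal/mol. As to the height, the blind forecast of 22.0 kcal/mol for the barrier in electronic energy above the complex of the two partners at B3LYP-D3(BJ)/def2-SVP in the gas phase came out 1.2 kcal/mol too low, which counts as a hit. On the position of the top, the blind forecast that the transition state would be central does not hold: judged by how far the bond changes have come, the transition state is early.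

Beyond the top, the thing to watch is H9 between its two oxygens, beside the closing three-membered ring: 73% into the stretch of the path in which the bonds change, the electronic energy at B3LYP-D3(BJ)/def2-SVP in the gas phase stands at 9.4 kcal/mol above the complex of the two partners; C1-O9 is 1.90 Å long (bond order 0.52), C3-O9 is 1.59 Å long (0.77), H9-O2 is 1.42 Å long (0.32), O9-H9 is 1.13 Å long (0.54), O9-O7 is 2.16 Å long (0.14).

Which bonds go in which sequence? For the oxygen-oxygen bond and the proton, along the path O9-O7 changes before O9-H9. Of the two carbon-oxygen bonds, along the path C3-O9 changes before C1-O9. For the two bonds of the proton, along the path H9-O2 and O9-H9 change together. Concerning C1-O9 against O9-H9, the blind forecast that C1-O9 would change before O9-H9 along the path has the numbers leaning in its favour: the bond orders beyond the top put C1-O9 ahead, though its lead is not wide enough on every measure for a firm call. The forecast that the path would run in two stages does not hold: along the path the bonds change in one stage.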